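Start with the groups on the reacting atoms, and keep the whole step in view: `Clc1cccc(-c2cc[c:3]([N:6]=[N+:7]=[N-:8])[n:9]c2)c1>>Clc1cccc(-c2cc[c:3]3[n:6][n:7][n:8][n:9]3c2)c1`. C3 is a carbon of the pyridine ring, and it carries the azide chain N6, N7, N8. Right beside C3 in the ring stands N9, the pyridine nitrogen. The ring's other substituent is a phenyl group with a chlorine in a meta position, and it stands para to C3.

What has to happen? The N9-N8 bond forms. The product then holds a five-membered ring of four nitrogens and one carbon, fused to the six-membered ring. The step drawn here, read from left to right, is an azide-tetrazole ring closure.

What would you foresee from the drawing alone? The forecaster reasoned that the azide would have to bend into a cis arrangement to bring N8 to N9. It reasoned that this bending would mainly set the barrier. The forecaster judged that the chlorophenyl group would act as a mild acceptor and would raise the barrier slightly. The forecaster expected the new ring to bring stabilization, but it also expected a price for giving up the azide's own stabilization and for the bicyclic arrangement. The forecaster expected a net release of energy, and it thought the aryl group would trim that slightly.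

So how high is the barrier? What follows is electronic energy at ωB97M-V/def2-TZVP on geometries from B3LYP-D3(BJ)/def2-SVP in the gas phase wherever nothing else is named, with each barrier counted from the reactant at its lowest located minimum. The closure has to pass a barrier of 20.3 kcal/mol in electronic energy above the reactant at its lowest located minimum at ωB97M-V/def2-TZVP//B3LYP-D3(BJ)/def2-SVP in the gas phase. On the height of that climb, the blind forecast of 24.0 kcal/mol for the barrier in electronic energy above the reactant at its lowest located minimum at ωB97M-V/def2-TZVP//B3LYP-D3(BJ)/def2-SVP in the gas phase was 3.7 kcal/mol too high.

Now walk along the kinds of energy, one at a time. The next entry is a barrier of 19.7 kcal/mol in electronic energy with zero-point energy above the reactant at its lowest located minimum at ωB97M-V/def2-TZVP//B3LYP-D3(BJ)/def2-SVP in the gas phase. What is the enthalpy of activation? It is the heat taken up at constant pressure in carrying the reactant to the transition state, with vibrations and thermal motion counted in. For this step you get a barrier of 19.1 kcal/mol in enthalpy above the reactant at its lowest located minimum at ωB97M-V/def2-TZVP//B3LYP-D3(BJ)/def2-SVP in the gas phase. Free energy comes next, with a barrier of 20.6 kcal/mol in free energy (harmonic, 1 atm) above the reactant at its lowest located minimum at ωB97M-V/def2-TZVP//B3LYP-D3(BJ)/def2-SVP in the gas phase. The treatment of the low modes gives a barrier of 20.4 kcal/mol in free energy (low modes after Grimme, 1 atm) above the reactant at its lowest located minimum at ωB97M-V/def2-TZVP//B3LYP-D3(BJ)/def2-SVP in the gas phase. And the standard state? The harmonic treatment stands at a barrier of 20.6 kcal/mol in free energy (harmonic, 1 M) above the reactant at its lowest located minimum at ωB97M-V/def2-TZVP//B3LYP-D3(BJ)/def2-SVP in the gas phase, and the low-mode treatment stands at a barrier of 20.4 kcal/mol in free energy (low modes after Grimme, 1 M) above the reactant at its lowest located minimum at ωB97M-V/def2-TZVP//B3LYP-D3(BJ)/def2-SVP in the gas phase.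

Where does the step lead? The path ends with a -4.0 kcal/mol reaction energy in electronic energy between the minima at the two ends of the path at ωB97M-V/def2-TZVP//B3LYP-D3(BJ)/def2-SVP in the gas phase. The same two ends come to a 1.9 kcal/mol reaction energy in electronic energy between the minima at the two ends of the path at B3LYP-D3(BJ)/def2-SVP in the gas phase. The two sides show a -4.0 kcal/mol reaction energy in electronic energy between the separate, relaxed molecules of the two sides at ωB97M-V/def2-TZVP//B3LYP-D3(BJ)/def2-SVP in the gas phase. The blind forecast of -4.0 kcal/mol for the reaction energy in electronic energy between the separate, relaxed molecules of the two sides at ωB97M-V/def2-TZVP//B3LYP-D3(BJ)/def2-SVP in the gas phase was exactly right, which counts as a hit.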